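`C[N+:8]([C-:4](C1CC1)[CH:6]=[CH2:3])=[CH2:1]>>C[N:8]1[C:4](C2CC2)=[CH:6][CH2:3][CH2:1]1`

`C[Si](C)(C)[C-:4]([CH:6]=[CH2:3])[N+:8](C)=[CH2:1]>>C[Si](C)(C)[C:4]1=[CH:6][CH2:3][CH2:1][N:8]1C`

The pair shown is made of two reactions of a single class: from left to right as drawn, a 1,5-electrocyclisation of a C-vinyl azomethine ylide each time.

Both reactions share one frame of reacting atoms, labelled alike in the two drawings. On each left-hand side stands an open-chain ylide: N8 carries a formal positive charge and a methyl group and is double-bonded to the methylene end C1, while C4, bonded to N8, carries a formal negative charge and the vinyl unit of C6 and C3. On each right-hand side stands a neutral five-membered ring of one nitrogen and four carbons. The right-hand side has one bond between atoms that the left-hand side leaves unconnected: C1-C3 forms and closes the ring. No pair of bonded atoms is parted. N8-C1 drops to a single bond, C6-C3 drops to a single bond, and C4-C6 rises to a double bond. The formal charges on N8 and C4 are gone.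

The one changed group stands on C4: a cyclopropyl group, joined through a ring carbon, in the cyclopropyl member, and a trimethylsilyl group, joined through silicon, in the trimethylsilyl member. On the left-hand side it sits on the negatively charged C4, an atom whose bonds change. On the right-hand side it sits on C4 again, now the ring carbon between N8 and C6. Neither C1 nor C3 is bonded to C4.

Either member's reaction energy is a difference between the reactant and the product, each at its lowest located minimum: right-hand side less left-hand side; only the medium changes; the reaction energies stay electronic and at B3LYP-D3(BJ)/def2-SVP; a difference of 1.0 kcal/mol or less is too close to call; above that, the lower reaction energy is the more negative or less positive one; reactants and products keep their gas-phase structures, and the solvent model is applied to these in a single-point calculation.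

In the gas phase the reaction energy of the cyclopropyl member is -38.6 kcal/mol and that of the trimethylsilyl member -41.0 kcal/mol; the trimethylsilyl member's reaction energy is the lower of the two, by 2.4 kcal/mol.

The reaction energies in a conductor-like polarizable continuum model of acetonitrile are -36.8 kcal/mol (the cyclopropyl member) and -38.6 kcal/mol (the trimethylsilyl member), so that the trimethylsilyl member lies 1.8 kcal/mol lower.

The difference, the trimethylsilyl member's reaction energy less the cyclopropyl member's, is itself a reaction energy: that of a formal exchange, the trimethylsilyl member's reaction run forwards and the cyclopropyl member's run backwards.

The step from the gas phase to the conductor-like model of acetonitrile changes the reaction energy of the cyclopropyl member by +1.8 kcal/mol and that of the trimethylsilyl member by +2.4 kcal/mol: the difference goes from -2.4 kcal/mol to -1.8 kcal/mol, a change of 0.6 kcal/mol.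

In this class, where 122 pairs of 78 reactions are counted, the median shift of a reaction energy is 1.8 kcal/mol in size, the median change of a difference 0.7 kcal/mol; eight in ten differences change by 1.5 kcal/mol or less; of 107 pairs with a lower member in the gas phase, that member is still the lower in the conductor-like model of acetonitrile in 93, the other one in 1, and the call is too close in 13; that count includes this pair.

If the pair is a new one of this class, estimate the difference in the conductor-like model of acetonitrile by the one in the gas phase; eight times out of ten the two lie within 1.5 kcal/mol; of the 107 ranked pairs the ranking survives in 93; for a single reaction energy the median shift is 1.8 kcal/mol, two times the difference's 0.7 kcal/mol or more; agreement between the two settings is counted; the accuracy of the continuum model is a separate matter.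

This pair: a change of 0.6 kcal/mol in the difference, within the 1.5 kcal/mol that covers eight pairs in ten; the ranking is the same both times: the trimethylsilyl member lies lower in the gas phase and in the conductor-like model of acetonitrile.

How often such an estimate holds was counted on some computed cases of the class; for further cases it may hold less often.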